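At the reactant end of the path lies the nitrile imine `[CH3:8][C:6]1=[C:1]([N-:5][N+:7]#[C:2]c2ccc(Cl)cc2)CCC1`. Its nitrile carbon C2 carries a para-chlorophenyl ring and holds no hydrogen. C2 is joined by a triple bond to N7, which bears the formal positive charge, and the neighbouring N5 bears the formal negative charge. N5 is bonded to C1, a member of a five-membered carbon ring. C1 is joined by a double bond to the adjacent ring carbon C6, and C6 carries the methyl carbon C8, one of whose hydrogens is H8.

The step as drawn is `Clc1ccc([C:2]#[N+:7][N-:5][C:1]2=[C:6]([CH3:8])CCC2)cc1>>Clc1ccc(/[CH:2]=[N:7]/[N:5]=[C:1]2/CCC[C:6]2=[CH2:8])cc1`. H8 leaves C8 and ends on C2: H8-C8 breaks and H8-C2 forms. The drawing also moves the multiple bonds. C8-C6 rises to a double bond, C6-C1 drops to a single bond and C1-N5 rises to a double bond. N7-C2 is drawn triple on the left and double on the right. On the right both nitrogens are neutral, C8 is a methylene end on the ring and C2 bears the former H8. The ring has five members on both sides of the arrow. The drawing fixes these changes and leaves open where the transition state lies on the path, how high it stands and how far the two bonds have changed there.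

As drawn, from left to right, this step is a [1,6] shift of hydrogen from a methyl group, cis to the dipole on the far carbon of the vinyl group, to the nitrile carbon of an N-vinyl nitrile imine, giving an azine. This shift is one of two rival steps of this nitrile imine, and this calculation does not show it to beat the other, ring closure to a 4H-pyrazole.

Bond orders are Wiberg bond orders in the IAO basis and charges are IAO charges. Unless something else is named, an energy here is an electronic energy at B3LYP-D3(BJ)/def2-SVP in the gas phase and a barrier is counted from the minimum at the reactant end of the path. Along the path, the atoms to look at are H8, C8 and C2. At 4% of the stretch of the path in which the bonds change, the electronic energy at B3LYP-D3(BJ)/def2-SVP in the gas phase is 11.7 kcal/mol above the minimum at the reactant end of the path, with H8-C2 at 1.98 Å (bond order 0.05), H8-C8 at 1.11 Å (0.89). The path runs in one stage.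

Where on this path does the transition state lie? The transition state lies at 49% of the stretch of the path in which the bonds change. How high does it stand? The calculation gives a barrier of 22.5 kcal/mol in electronic energy above the minimum at the reactant end of the path at B3LYP-D3(BJ)/def2-SVP in the gas phase. Beside that stands a barrier of 23.3 kcal/mol in electronic energy above the minimum at the reactant end of the path at ωB97M-V/def2-TZVP//B3LYP-D3(BJ)/def2-SVP in the gas phase. How far have H8-C8 and H8-C2 moved in bond order at this saddle point? The two forming and breaking bonds have made 47% of their change in bond order at the transition state, on average: by that measure (under 40% early, over 60% late) it is central; where it lies on the way, in per cent of the stretch, is another measure.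

Toward the close of the stretch, the bonds to read are again H8-C2 and H8-C8. At 98% of the stretch of the path in which the bonds change, the electronic energy at B3LYP-D3(BJ)/def2-SVP in the gas phase is 7.1 kcal/mol above the minimum at the reactant end of the path, with H8-C2 at 1.10 Å (bond order 0.87), H8-C8 at 2.02 Å (0.04). The path goes on beyond the point at 98% of that stretch: the energy there is still 31.2 kcal/mol above the minimum at the product end of the path. For the step as a whole, the calculation finds a reaction energy of -24.1 kcal/mol in electronic energy between the minima at the two ends of the path at B3LYP-D3(BJ)/def2-SVP in the gas phase. B3LYP-D3(BJ)/def2-SVP puts this step's reaction energy too high: on the same geometries ωB97M-V/def2-TZVP gives -31.2 kcal/mol.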